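What the forecaster could see was a pair of drawn structures, the list of bonds that change, and the method and medium of the calculation to come; no energy, length or charge was available to it. The structures are quickly read. In the labelled form the reaction is `[F-:7].C[CH:5](C)[F:1]>>C[CH:5](C)[F:7].[F-:1]`. A fluoride ion meets a fluoroalkane whose carbon C5 carries two methyl groups, a hydrogen and the fluorine F1. F7-C5 forms and C5-F1 breaks, and what comes out is again a fluoroalkane and a fluoride ion. For the naming used below, partner A is `[F-]`, which bears F7, and partner B is `CC(C)F`, which bears F1 and C5.

From the structures one would expect a displacement from the back side of C5. The forecaster reasoned that incoming and leaving atom are the same element, so that the saddle point should be symmetric. It reasoned that a symmetric saddle point would have two equal partial bonds and should lie in the middle of the path. On the barrier, the forecaster argued that the bond to be broken is short and strong, and that fluorine would spread the arriving charge poorly. The forecaster thought that the two methyl groups on C5 would make the approach harder. It reasoned that the continuum would stabilise the localised charge of the starting complex more than the spread charge of the saddle point, which should add to the climb. On the lengths, the forecaster assumed that both partial bonds would be stretched beyond a normal bond of this kind, but it thought that this pair of elements should give a tighter saddle point than the heavier halogens do.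

The geometry comes first in the calculation. The optimised reactant complex has C5-F1 at 1.43 Å at the reactant end of the path. At the saddle point, which carries a single imaginary frequency of 466i cm-1, the new contact stands as F7-C5 at 2.02 Å at the transition state. On that distance, the forecast of 1.85 Å for F7-C5 came out 0.17 Å too short. The leaving side shows C5-F1 at 2.02 Å. The forecast of 1.85 Å for C5-F1 came out 0.17 Å too short. In the motion across the saddle point, F7-C5 makes up 50% of the stretching of the two forming and breaking bonds in the imaginary mode.

How far each bond has come is a separate question from its length, and it needs a convention: the bond orders are of Wiberg's kind, in the IAO basis and the charges are IAO charges, at B3LYP-D3(BJ)/ma-def2-SVP (with p functions on hydrogen). The two contacts carry an F7-C5 bond order of 0.30 at the transition state and a C5-F1 bond order of 0.30. Counted against the two ends of the path, F7-C5 has made 38% of its change in bond order, while C5-F1 has made 64% of its change in bond order. For the pair, the two forming and breaking bonds have made 51% of their change in bond order on average. As to where the saddle point lies, the blind forecast that the transition state would be central holds: the saddle point is central.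

The charges describe the same structure from another side. F7 begins with a charge of -0.99 e on F7 at the reactant end of the path and reaches a charge of -0.77 e on F7 at the transition state. F1 goes from a charge of -0.40 e on F1 at the reactant end of the path to a charge of -0.77 e on F1 at the transition state.

The energies remain, and their convention has to be fixed: energies are given in free energy (low modes after Grimme, 1 M) at ωB97M-V/def2-TZVP//B3LYP-D3(BJ)/ma-def2-SVP (with p functions on hydrogen) in a conductor-like polarizable continuum model of acetonitrile, unless something else is named, and a barrier is counted from the complex of the two partners; the geometries were optimised in that medium too. A decomposition of the electronic barrier is available, in which the 0.0 kcal/mol of electronic energy to distort partner A, the 34.8 kcal/mol of electronic energy to distort partner B and the electronic interaction energy of -8.6 kcal/mol between them add up to the barrier of 26.2 kcal/mol in electronic energy above the separated molecules at B3LYP-D3(BJ)/ma-def2-SVP (with p functions on hydrogen) in a conductor-like polarizable continuum model of acetonitrile. Between the two minima the calculation finds a 0.8 kcal/mol reaction energy in free energy (low modes after Grimme, 1 M) between the minima at the two ends of the path at ωB97M-V/def2-TZVP//B3LYP-D3(BJ)/ma-def2-SVP (with p functions on hydrogen) in a conductor-like polarizable continuum model of acetonitrile. The climb itself comes out as a barrier in free energy (low modes after Grimme, 1 M) above the complex of the two partners at ωB97M-V/def2-TZVP//B3LYP-D3(BJ)/ma-def2-SVP (with p functions on hydrogen) in a conductor-like polarizable continuum model of acetonitrile that comes to 27.8 kcal/mol. Regarding this quantity, the blind forecast of 26.0 kcal/mol for the barrier in free energy (low modes after Grimme, 1 M) above the complex of the two partners at ωB97M-V/def2-TZVP//B3LYP-D3(BJ)/ma-def2-SVP (with p functions on hydrogen) in a conductor-like polarizable continuum model of acetonitrile came out 1.8 kcal/mol too low, which counts as a hit.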